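Where along its path does the saddle point of this step lie, and how does that place compare with other steps of its kind?

Let us begin at the reactant end of the path, where the partners are still two molecules and every bond is as drawn on the left. The step as drawn is `[CH:5]#[N+:6][CH2-:3].CO/[CH:9]=[CH:4]/C#N>>CO[C@H:9]1[CH:5]=[N:6][CH2:3][C@@H:4]1C#N`. The step drawn here, read from left to right, is a 1,3-dipolar cycloaddition of a nitrile ylide to an alkene.

Take the nitrile ylide atom by atom. It is a chain of three heavy atoms. At one end stands C5, which carries one hydrogen and a triple bond to N6. N6 is the middle atom, with a formal positive charge, and it is bonded to C3. C3 is the other end, a methylene end with a formal negative charge. Neither end of the chain bears any group beyond its hydrogens.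

Now the alkene. Its double bond joins C9 to C4, and each of these carbons has a substituent. C9 carries one hydrogen and a methoxy group, joined through the oxygen. C4 carries one hydrogen and a cyano group, joined through its carbon. As drawn, the two groups stand on opposite sides of the double bond.

Read across the arrow next. Two bonds form, and each joins an end of the nitrile ylide to a carbon of the alkene. C5-C9 forms, joining the end with one hydrogen to the carbon with the methoxy group. C3-C4 forms, joining the methylene end to the carbon with the cyano group. No bond breaks in the step as drawn. C9-C4 drops to a single bond.

The product is a neutral molecule with a ring of five atoms: C9, C5, N6, C3 and C4, in that order around the ring. The ring holds one nitrogen and four carbons, and C5 and N6 are joined in it by a double bond. The methoxy group stays on C9 and the cyano group stays on C4, so the two groups sit on neighbouring ring atoms. C3 remains a methylene group, now a ring member. C9 and C4 are stereocentres in the product, each drawn with a set configuration.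

With the structures read, the path can be followed from this reactant end through the saddle point to the product.

How far a bond has come means the share that it has made of its change in Wiberg bond order between the path's two ends; energies are electronic, at B3LYP-D3(BJ)/def2-SVP, in the gas phase, counted from the complex of the two partners. 10.7 kcal/mol up to the saddle point, -52.5 kcal/mol from end to end of the path. The saddle point in numbers: C5-C9 2.30 Å (bond order 0.31) and C3-C4 2.46 Å (bond order 0.24). 28%: so far, on the mean, the two forming bonds have come at the saddle point; over 166 steps of the class, computed alike, the median is 23%, and the middle eight tenths run from 17% to 27%: this step lies at the upper edge of that span, within a point of its end. Of these steps the half with a reaction energy of -61.9 kcal/mol or under has its saddle points at a median of 22%, the other half at 24%: in this class the bonds have come less far at the saddle points of the more downhill steps; this step is of the less downhill half. Beside two other classes computed alike, from the most downhill on, each with its median reaction energy and the median of how far the bonds have come at its saddle points: this step's class, 166 steps: -61.9 kcal/mol, 23%; a [2+2] cycloaddition of a ketene with an alkene to a cyclobutanone, 53 steps: -28.4 kcal/mol, 41%; a loss of carbon monoxide from a pyrrole-2,3-dione to an imidoylketene, 49 steps: +39.7 kcal/mol, 75%. A next step of this step's class has 6 points to allow for around the class's median: eight of ten or more of its steps keep within that; less far the more downhill that next step is. For steps of this kind the more reliable ωB97M-V/def2-TZVP puts the reaction energy about 8 kcal/mol lower than B3LYP-D3(BJ)/def2-SVP does, which would make it about -60 kcal/mol for this step. At ωB97M-V/def2-TZVP the median reaction energy for this step's class would be about -70 kcal/mol in place of -61.9 kcal/mol. At ωB97M-V/def2-TZVP the median reaction energy for the loss of carbon monoxide from a pyrrole-2,3-dione to an imidoylketene would be about +31 kcal/mol in place of +39.7 kcal/mol.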